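Start at the reactant end of the path, before any bond has started to change, with two separate molecules side by side: `FC(F)[C:1]#[N+:4][S-:8].C[C:6]1=[CH:2]CCCC1=O>>C[C@:6]12C(=O)CCC[C@H:2]1[C:1](C(F)F)=[N:4][S:8]2`. As drawn, from left to right, this step is a 1,3-dipolar cycloaddition of a nitrile sulfide to an alkene.

The molecule on the left, `FC(F)[C:1]#[N+:4][S-:8]`, is a chain of three reacting atoms, C1, N4 and S8. C1 is drawn with a triple bond to N4. N4 carries a formal plus charge and S8 a formal minus charge. C1 bears a difluoromethyl group, a carbon with two fluorines and one hydrogen. That group is the one substituent on the chain: N4 and S8 bear nothing else.

The molecule on the right, `C[C:6]1=[CH:2]CCCC1=O`, is a six-membered carbon ring with a ketone in it. Its double bond is C2-C6. The two ends of that bond are different. C6 bears a methyl group and is joined directly to the ketone carbon. C2 bears one hydrogen and is joined to a ring methylene. Three methylene groups run round the ring from C2 to the ketone carbon.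

Now read across the arrow. Two bonds form. C1-C2 is a new carbon-carbon bond, joining the carbon of the chain to the alkene carbon with the hydrogen. S8-C6 is a new bond from sulfur to the alkene carbon with the methyl group. C2-C6 drops to a single bond. C1-N4 is drawn triple on the left and double on the right. The nitrogen-sulfur bond is there on both sides, and the formal charges are gone on the right.

The product, `C[C@:6]12C(=O)CCC[C@H:2]1[C:1](C(F)F)=[N:4][S:8]2`, has two rings sharing one carbon-carbon bond: the old six-membered carbon ring and a new five-membered ring holding one sulfur and one nitrogen. The shared bond is C2-C6. C6 is now a quaternary carbon, with its methyl group, S8, the ketone carbon and C2 around it. C2 keeps its hydrogen and now also carries C1, besides C6 and the ring methylene. C1 keeps the difluoromethyl group and has its double bond to N4. The ketone itself is untouched, still joined to C6.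

How far a bond has come means the share that it has made of its change in Wiberg bond order between the path's two ends; energies are electronic, at B3LYP-D3(BJ)/def2-SVP, in the gas phase, counted from the complex of the two partners. The barrier comes to 6.5 kcal/mol, the reaction energy to -38.9 kcal/mol. At the saddle point C1-C2 measures 2.21 Å (bond order 0.27) and S8-C6 measures 3.02 Å (bond order 0.15). The 410 steps of its class, computed alike, have a median of 27% for how far the two forming bonds have come at the saddle point, and eight of ten lie between 22% and 32%; here it is 22% on the mean: this step lies at the lower edge of that span, within a point of its end. Up to a reaction energy of -33.6 kcal/mol, their median, these steps make up the more downhill half, with saddle points at a median of 26%; the other half at 29%: in this class the bonds have come less far at the saddle points of the more downhill steps; this step is of the more downhill half. Beside two other classes computed alike, from the most downhill on, each with its median reaction energy and the median of how far the bonds have come at its saddle points: this step's own class, 410 steps: -33.6 kcal/mol, 27%; 415 steps of the kind a 1,3-dipolar cycloaddition of a nitrone to an alkene: -20.9 kcal/mol, 39%; 44 steps of the kind a loss of carbon dioxide from a 1,3,4-oxathiazol-2-one to a nitrile sulfide: +8.6 kcal/mol, 62%. A next step of this step's class has 5 points to allow for around the class's median: eight of ten or more of its steps keep within that; less far the more downhill that next step is. B3LYP-D3(BJ)/def2-SVP puts this step's reaction energy too high: on the same geometries ωB97M-V/def2-TZVP gives -50.3 kcal/mol. At ωB97M-V/def2-TZVP the median reaction energy for this step's class would be about -44 kcal/mol in place of -33.6 kcal/mol. At ωB97M-V/def2-TZVP the median reaction energy for the loss of carbon dioxide from a 1,3,4-oxathiazol-2-one to a nitrile sulfide would be about +18 kcal/mol in place of +8.6 kcal/mol.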